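Look at the two partners as drawn, `C/[CH:5]=[N+:6](/C)[O-:3]` and `CO/[CH:8]=[CH:4]/C#N`. What sits on the reacting atoms? On the nitrone, C5 carries a methyl group and one hydrogen. It is double-bonded to N6, which has a formal positive charge and holds a second methyl group and O3, with its formal negative charge. On the alkene, C8 carries a methoxy group, C4 carries a cyano group, and these two carbons share the double bond.

Now you can write the whole step: `C/[CH:5]=[N+:6](/C)[O-:3].CO/[CH:8]=[CH:4]/C#N>>CO[C@H:8]1[O:3][N:6](C)[C@H:5](C)[C@@H:4]1C#N`. As drawn, from left to right, this step is a 1,3-dipolar cycloaddition of a nitrone to an alkene.

What must change? Compare the two sides and you can read it off. C5-C4 forms and O3-C8 forms, so a five-membered ring closes through O3, N6, C5, C4 and C8. C5-N6 drops to a single bond, and C4-C8 drops to a single bond. The transition state of this step is exo, with the cyano group as the reference group. The saddle point and the minima on both sides were optimised at B3LYP-D3(BJ)/def2-SVP. Every other level you meet in this case is a single point on those geometries.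

So what is open? How high is the barrier at each level, and how far does the number differ from level to level? You need the convention for these energies: the level is B3LYP-D3(BJ)/def2-SVP in the gas phase, the energies are given in electronic energy and a barrier is counted from the separated molecules, unless something else is named.

Take the shifts ahead of the barriers, beginning with the level that keeps the basis set. From B3LYP-D3(BJ)/def2-SVP to PBE0-D3(BJ)/def2-SVP//B3LYP-D3(BJ)/def2-SVP the barrier, counted from the separated molecules, falls by 1.2 kcal/mol; both barriers are in electronic energy in the gas phase. And the remaining level, which has another functional and another basis set? From B3LYP-D3(BJ)/def2-SVP to ωB97X-D/def2-TZVP//B3LYP-D3(BJ)/def2-SVP the barrier, counted from the separated molecules, rises by 8.2 kcal/mol; both barriers are in electronic energy in the gas phase.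

With the shifts in hand, what are the barriers themselves? In the calculation, the barrier in electronic energy above the separated molecules in the gas phase, always with the saddle point and the minima on both sides as optimised at B3LYP-D3(BJ)/def2-SVP, comes to 6.7 kcal/mol at B3LYP-D3(BJ)/def2-SVP, 5.5 kcal/mol at PBE0-D3(BJ)/def2-SVP and 14.9 kcal/mol at ωB97X-D/def2-TZVP.

Now turn to the two ends of the step, in the same order of levels. You begin with a reaction energy of -26.7 kcal/mol in electronic energy between the separate, relaxed molecules of the two sides at B3LYP-D3(BJ)/def2-SVP in the gas phase. Next comes a reaction energy of -33.6 kcal/mol in electronic energy between the separate, relaxed molecules of the two sides at PBE0-D3(BJ)/def2-SVP//B3LYP-D3(BJ)/def2-SVP in the gas phase. The series closes with a reaction energy of -27.0 kcal/mol in electronic energy between the separate, relaxed molecules of the two sides at ωB97X-D/def2-TZVP//B3LYP-D3(BJ)/def2-SVP in the gas phase.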